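All four members start from the same ring, `O=c1o[cH:7][c:5](C(F)(F)F)[cH:4][cH:8]1`. It is a six-membered ring that holds one ring oxygen and one carbonyl carbon, the two atoms of the ester group. The ring oxygen is bonded to C7, and the carbonyl carbon is bonded to C8. Each of these two carbons bears a hydrogen. The trifluoromethyl group sits on C5, which is bonded to C7 on one side and to C4 on the other. C4 bears a hydrogen and is bonded to C8. The trifluoromethyl group therefore stands next to C7, and C4 lies between its carbon C5 and C8.

The second molecule is a terminal alkyne, and it is here that the members part. For the oxazol-2-yl member it is `c1coc([C:6]#[CH:2])n1`, for the 2-pyridyl member `c1ccc([C:6]#[CH:2])nc1`, for the 4-nitrophenyl member `O=[N+]([O-])c1ccc([C:6]#[CH:2])cc1`, and for the 2-furyl member `c1coc([C:6]#[CH:2])c1`. In each of them C2 bears a hydrogen and C6 bears the group that varies.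

Drawn for the oxazol-2-yl member, the whole change is `O=c1o[cH:7][c:5](C(F)(F)F)[cH:4][cH:8]1.c1coc([C:6]#[CH:2])n1>>O=C1O[C@@H:7]2[C:5](C(F)(F)F)=[CH:4][C@H:8]1[CH:2]=[C:6]2c1ncco1`. Two bonds form, C8-C2 and C7-C6, and none breaks. C2 and C6 become a two-carbon bridge between C8 and C7. The triple bond C2-C6 ends as a double bond, C4-C5 rises to a double bond, and C8-C4 and C5-C7 drop to single bonds. The product of the 4-nitrophenyl member, `O=C1O[C@H:7]2[C:5](C(F)(F)F)=[CH:4][C@@H:8]1[CH:2]=[C:6]2c1ccc([N+](=O)[O-])cc1`, has the same skeleton, with its own group on C6. C2 keeps its hydrogen, and so do C7 and C8.

The variation therefore sits directly on a reacting atom. In every product, C6 is bonded to C7, the carbon that also carries the ring oxygen and stands next to the carbon with the trifluoromethyl group. What differs is the ring on C6 and the atoms around its point of attachment. In the oxazol-2-yl member, the ring carbon bonded to C6 is also bonded to a ring nitrogen and a ring oxygen. In the 2-pyridyl member, that carbon is bonded to a ring nitrogen, and in the 2-furyl member to a ring oxygen. In the 4-nitrophenyl member, it is bonded to two ring carbons, and the nitro group stands on the ring carbon straight across from it.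

The drawings allow two groupings. By ring size, the oxazol-2-yl and 2-furyl groups are five-membered rings, and the 2-pyridyl and 4-nitrophenyl groups are six-membered rings. By the atoms beside the point of attachment, three members have a ring atom other than carbon there, and the 4-nitrophenyl member has none.

How high is the barrier in each member, and what else changes from member to member along with it?

What follows is electronic energy at ωB97M-V/def2-TZVP on geometries from B3LYP-D3(BJ)/def2-SVP in the gas phase wherever nothing else is named, with each barrier counted from the separated molecules. The calculation ranks the members in rising order of the barrier in electronic energy above the separated molecules at ωB97M-V/def2-TZVP//B3LYP-D3(BJ)/def2-SVP in the gas phase: the oxazol-2-yl member, 18.9 kcal/mol, and the 2-pyridyl member, 19.6 kcal/mol, about the same; the 2-furyl member, 20.9 kcal/mol; the 4-nitrophenyl member, 22.6 kcal/mol. The four groups on C6 cover a range of 3.7 kcal/mol between the lowest and the highest value of the barrier in electronic energy above the separated molecules at ωB97M-V/def2-TZVP//B3LYP-D3(BJ)/def2-SVP in the gas phase in the series.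

Which other quantity moves from member to member in this way? Start with the energy between the two sides of the reaction. In rising order of the reaction energy in electronic energy between the separate, relaxed molecules of the two sides at ωB97M-V/def2-TZVP//B3LYP-D3(BJ)/def2-SVP in the gas phase: the oxazol-2-yl member, -46.2 kcal/mol; the 2-pyridyl member, -44.3 kcal/mol; the 2-furyl member, -42.4 kcal/mol; the 4-nitrophenyl member, -40.0 kcal/mol. Does the reaction energy go along with the barrier here? Among the four members, in every pair that differs in both, the lower barrier in electronic energy above the separated molecules at ωB97M-V/def2-TZVP//B3LYP-D3(BJ)/def2-SVP in the gas phase goes with the lower reaction energy between the separate, relaxed molecules of the two sides.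

The next place to look is the transition state itself, at the new bond on the side of the carbonyl carbon. How long is C8-C2 at that point? In rising order of the length of C8-C2 at the transition state: the 4-nitrophenyl member, 2.09 Å; the 2-furyl member, 2.22 Å; the oxazol-2-yl member, 2.26 Å, and the 2-pyridyl member, 2.27 Å, about the same. Does the C8-C2 distance at the transition state go along with the barrier? Among the four members, in every pair that differs in both, the lower barrier in electronic energy above the separated molecules at ωB97M-V/def2-TZVP//B3LYP-D3(BJ)/def2-SVP in the gas phase goes with the longer C8-C2 distance at the transition state.

The bond orders come next. By bond order is meant the Wiberg bond order in the IAO basis, at B3LYP-D3(BJ)/def2-SVP. Where on the path do these structures lie? The transition state is early in all four members.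

How far has C8-C2 come in each member? In rising order of the share of its change in bond order that C8-C2 has made at the transition state: the 2-pyridyl member, 32%, and the oxazol-2-yl member, 32%, and the 2-furyl member, 34%, about the same; the 4-nitrophenyl member, 42%.

And the other new bond, on the side of the ring oxygen? C7-C6 has made 33% of its change in bond order at the transition state of the oxazol-2-yl member, and C7-C6 has made 34% of its change in bond order at the transition state of the 2-pyridyl member. C7-C6 has made 33% of its change in bond order at the transition state of the 2-furyl member, and C7-C6 has made 29% of its change in bond order at the transition state of the 4-nitrophenyl member.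

Do the two new bonds stand level in any member? At the transition state of the 2-furyl member, C8-C2 and C7-C6 are about equally far along, and at the transition state of the oxazol-2-yl member, C7-C6 and C8-C2 are about equally far along.

How evenly do the bonds change across all four members? In rising order of the synchronicity at the transition state: the 4-nitrophenyl member, 0.83; the 2-pyridyl member, 0.96, and the 2-furyl member, 0.98, and the oxazol-2-yl member, 0.99, about the same.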